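On seeing `[NH:3]=[NH:6].COC(OC)/[CH:1]=[N:7]/C>>COC(OC)[CH2:1][NH:7]C.[N:3]#[N:6]`, the forecaster thought of both hydrogens moving in one cyclic event. The step drawn here, read from left to right, is a transfer of two hydrogens from cis-diimide to an imine. Partner A is `[NH:3]=[NH:6]`, which bears H6, N3, N6 and H3, and partner B is `C/[N:7]=[CH:1]/C(OC)OC`, which bears C1 and N7.

Which bonds have to change? The drawing settles that. Two bonds to hydrogen break: H3-N3 and N6-H6. Two bonds to hydrogen form: H3-C1 and H6-N7. H3 ends on C1 and H6 ends on N7, so the two hydrogens land on opposite ends of the imine link. C1-N7 drops to a single bond, N3-N6 rises to a triple bond, N3 and N6 keep neither hydrogen, and they leave as dinitrogen. C1 carries a carbon with two methoxy groups, and N7 carries a methyl group.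

What should the climb cost? The forecaster reasoned that the barrier would come from stretching H3-N3 and N6-H6 at once and from reorganising the pi systems. The forecaster assumed that the basic N7 would take H6 readily and that this should lower the barrier. A figure for the climb was guessed on those terms.

How should the bonds stand at the saddle point? The forecaster judged that the polar imine would keep the two transfers from being perfectly synchronous. It reasoned that H6 should move to N7 in the lead and that C1 would be the less willing acceptor. N6-H6 should therefore be stretched more than H3-N3, and a length was guessed for each. The forecaster concluded that the transition state would be central.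

Now the optimised structure. It is a saddle point with a single imaginary frequency of 609i cm-1. Start with the two bonds that must break. The path begins from an H3-N3 distance of 1.05 Å at the reactant end of the path, and the saddle point has an H3-N3 distance of 1.14 Å at the transition state. The forecast of 1.30 Å for H3-N3 was 0.16 Å too long.

The second breaking bond begins from an N6-H6 distance of 1.05 Å at the reactant end of the path and stands at an N6-H6 distance of 1.15 Å at the transition state. The forecast of 1.40 Å for N6-H6 was 0.25 Å too long. H3-N3 at the transition state, 1.14 Å, and N6-H6, 1.15 Å, are about the same.

The forming bonds come next. The structure has an H3-C1 distance of 1.67 Å at the transition state, on the way to an H3-C1 distance of 1.11 Å at the product end of the path. The other one shows an H6-N7 distance of 1.47 Å at the transition state, on the way to an H6-N7 distance of 1.02 Å at the product end of the path.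

The charges are IAO charges and the bond orders are of Wiberg's kind, in the IAO basis, at B3LYP-D3(BJ)/def2-SVP. How far has each bond come by that measure? The forming pair has H3-C1 with a bond order of 0.19 at the transition state and H6-N7 with a bond order of 0.27. H3-C1 stands at 20% of its change in bond order, and H6-N7 stands at 27% of its change in bond order. On the breaking side, H3-N3 stands at 19% of its change in bond order, and N6-H6 stands at 27% of its change in bond order. On average the four forming and breaking bonds stand at 23% of their change in bond order. The blind forecast that the transition state would be central does not hold: the transition state is early.

Does charge move between the two molecules? Partner A has given up 0.10 e of charge at the transition state, and partner B has taken up 0.10 e of charge at the transition state.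

What does it cost to bring the partners to this geometry? What follows is electronic energy at ωB97X-D/def2-TZVP on geometries from B3LYP-D3(BJ)/def2-SVP in the gas phase wherever nothing else is named, with each barrier counted from the complex of the two partners. Partner A needs 8.4 kcal/mol of electronic energy to distort partner A into its transition-state shape at B3LYP-D3(BJ)/def2-SVP in the gas phase. Partner B needs 5.0 kcal/mol of electronic energy to distort partner B into its transition-state shape at B3LYP-D3(BJ)/def2-SVP in the gas phase. Against these costs stands an electronic interaction energy of -21.0 kcal/mol between the two distorted partners at the transition state at B3LYP-D3(BJ)/def2-SVP in the gas phase.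

For the whole step the calculation has a reaction energy in electronic energy between the minima at the two ends of the path at ωB97X-D/def2-TZVP//B3LYP-D3(BJ)/def2-SVP in the gas phase that comes to -67.6 kcal/mol.

The remaining question is the height of the climb. Keeping the structures of the saddle point and of the minima on both sides as B3LYP-D3(BJ)/def2-SVP gave them, the barrier in electronic energy above the complex of the two partners in the gas phase is 5.2 kcal/mol at B3LYP-D3(BJ)/def2-SVP, 10.5 kcal/mol at M06-2X/def2-TZVP, 3.8 kcal/mol at PBE0-D3(BJ)/def2-SVP, 11.0 kcal/mol at ωB97X-D/6-311+G(d,p) and 10.2 kcal/mol at ωB97X-D/def2-TZVP. The blind forecast of 26.0 kcal/mol for the barrier in electronic energy above the complex of the two partners at ωB97X-D/def2-TZVP//B3LYP-D3(BJ)/def2-SVP in the gas phase was 15.8 kcal/mol too high.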